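Read the step as drawn, `CC(C)/[CH:4]=[N+:1]1/CCC(=O)[N-:2]1.C[CH:9]=[O:3]>>CC(C)[C@H:4]1[N:1]2CCC(=O)[N:2]2[O:3][C@@H:9]1C`, for the bonds that have to be made and broken: C4-C9 forms and N2-O3 forms. C4-N1 drops to a single bond, and C9-O3 drops to a single bond. As drawn, from left to right, this step is a 1,3-dipolar cycloaddition of an azomethine imine to a carbonyl group. This way round is one of two ways in which these two partners could add; calculation alone does not settle which way such partners take in an experiment.

What do the structures offer? On the left, C4 carries the isopropyl group and a hydrogen and is double-bonded to N1, which has a formal positive charge. N1 is bonded to N2, which has a formal negative charge and carries a carbonyl group. In the partner, C9 carries a methyl group and a hydrogen and is double-bonded to O3. The product is drawn with no formal charges.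

Between the two ends lies a saddle point of endo shape: the methyl group on C9 points to the side of the dipole's middle atom, N1. How high does it stand, and from which starting point is that height counted?

What follows is electronic energy at ωB97M-V/def2-TZVP on geometries from B3LYP-D3(BJ)/def2-SVP in the gas phase, with each barrier counted from the separated molecules, wherever nothing else is named. For this saddle point the calculation gives a barrier of 25.3 kcal/mol in electronic energy above the separated molecules at ωB97M-V/def2-TZVP//B3LYP-D3(BJ)/def2-SVP in the gas phase.

Is that the only way to count it? The two partners also form a complex, and that minimum is a starting point of its own. From there, the same saddle point carries a barrier of 35.4 kcal/mol in electronic energy above the complex of the two partners at ωB97M-V/def2-TZVP//B3LYP-D3(BJ)/def2-SVP in the gas phase. How far apart do the two zeros lie at the level that produced the geometries? Counted from the complex of the two partners the barrier in electronic energy at B3LYP-D3(BJ)/def2-SVP in the gas phase is 12.5 kcal/mol higher than counted from the separated molecules. One caution: in a basis of this size each partner borrows the other's basis functions once the two are close, which lowers the complex and the transition state by a few kcal/mol against the separated molecules (basis-set superposition).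

Now hold the structures fixed and change the method that supplies the energy. What does each method return for the same saddle point?

The barrier in electronic energy above the separated molecules in the gas phase, always with the saddle point and the minima on both sides as optimised at B3LYP-D3(BJ)/def2-SVP, comes to 22.0 kcal/mol at B3LYP-D3(BJ)/def2-SVP, 26.2 kcal/mol at M06-2X/6-311+G(d,p), 23.5 kcal/mol at PBE0-D3(BJ)/def2-TZVP, 27.0 kcal/mol at ωB97X-D/def2-TZVP and 25.3 kcal/mol at ωB97M-V/def2-TZVP.

How far does each of these stand from the level of the geometries? Three comparisons answer that, one at a time. In the first, from B3LYP-D3(BJ)/def2-SVP to M06-2X/6-311+G(d,p)//B3LYP-D3(BJ)/def2-SVP the barrier, counted from the separated molecules, rises by 4.2 kcal/mol; both barriers are in electronic energy in the gas phase. In the second, from B3LYP-D3(BJ)/def2-SVP to PBE0-D3(BJ)/def2-TZVP//B3LYP-D3(BJ)/def2-SVP the barrier, counted from the separated molecules, rises by 1.5 kcal/mol; both barriers are in electronic energy in the gas phase. In the third, from B3LYP-D3(BJ)/def2-SVP to ωB97X-D/def2-TZVP//B3LYP-D3(BJ)/def2-SVP the barrier, counted from the separated molecules, rises by 5.0 kcal/mol; both barriers are in electronic energy in the gas phase.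

Where does the step lead? The path ends at the product `CC(C)[C@@H:4]1[C@@H:9](C)[O:3][N:2]2C(=O)CC[N:1]12`, with C4-C9 and N2-O3 in place.

The step has a 27.8 kcal/mol reaction energy in electronic energy between the minima at the two ends of the path at B3LYP-D3(BJ)/def2-SVP in the gas phase.

The same path carries a 19.8 kcal/mol reaction energy in electronic energy between the minima at the two ends of the path at ωB97M-V/def2-TZVP//B3LYP-D3(BJ)/def2-SVP in the gas phase.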